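Problem. Take the step `[H]/N=N/[C:6](N)([NH:4]C)[NH:5][CH3:1]>>[H]/N=N/[C:6](N)=[N:5]\[H].C[NH:4][CH3:1]`, in which one reactant gives two products. How high is the barrier above the reactant, and how long are C1-N4, C1-N5 and N4-C6 at the transition state? The energies are electronic energies at B3LYP-D3/TZVP in the gas phase, each side as the set optimised it, each molecule on its own: the energies and the saddle point come from the RGD1 data set, which assigned the saddle point to this reaction with a trained classifier and reports no path followed from it at a DFT level. Ours are the bond orders (Wiberg, IAO basis) and the IAO charges, at B3LYP-D3(BJ)/def2-SVP on the set's geometries.

Solution. Read the structures as drawn. In the reactant, C6 carries an amino group, a diazenyl group and two methylamino groups, one through N4 and one through N5. The methyl carbon C1 sits on N5. In the products, C1 is bonded to N4, which gives the amine `C[NH:4][CH3:1]`. So C1-N4 forms, while C1-N5 breaks and N4-C6 breaks. C6-N5 rises to a double bond in `[H]/[N:5]=[C:6](N)\N=N\[H]`. The reacting atoms C1, N5, C6 and N4 form a ring of four atoms at the transition state.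

What should this cost? The forecaster reasoned that the methyl carbon would have to take up the new nitrogen from the same side as the nitrogen it leaves. It reasoned that such an acute arrangement at a saturated carbon should be very costly for a neutral molecule without solvent. The forecaster thought the lone pairs on the amino group and on N5 could help push N4 out, but it expected only limited help from that. On the geometry, the forecaster pictured a methyl group sitting between the two nitrogens with both partial bonds stretched beyond a normal single bond. It assumed that N4 would be largely detached from C6 and would have to swing round to reach C1, so it expected the forming bond to be the longer of the two.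

Now the energies. The calculation finds a barrier of 83.6 kcal/mol above the reactant. The blind forecast of 75.0 kcal/mol for the barrier was 8.6 kcal/mol too low. The two sides differ by a 12.8 kcal/mol reaction energy. The way back has a reverse barrier of 70.8 kcal/mol above the separate products.

Next the geometry. The optimised saddle point has lengths of 2.05 Å for C1-N4 and 2.26 Å for C1-N5 and 1.55 Å for N4-C6 at the transition state. For the new bond to the methyl carbon: the forecast of 2.15 Å for C1-N4 was 0.10 Å too long, which counts as a hit. The forecast of 1.95 Å for C1-N5 was 0.31 Å too short. How much of the bond from N4 to C6 remains? The bond order of N4-C6 at the transition state, 0.79, is larger than that of C1-N5, 0.46. N4 is less detached from C6 than the forecaster assumed, and the guess that C1-N4 would be longer than C1-N5 did not hold.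

The answer: a barrier of 83.6 kcal/mol above the reactant at B3LYP-D3/TZVP; C1-N4 at 2.05 Å and C1-N5 at 2.26 Å and N4-C6 at 1.55 Å at the transition state.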